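`C[C@H:4]1[CH:2]=[C:6](c2ccc(F)cc2)[CH2:5][C:8](=O)[O:7]1`

Let us start with what stands around the ring as drawn. The ring has six atoms. C4 carries a methyl group and is bonded to the ring oxygen O7. C8 is the carbonyl carbon, bonded to O7 and to the methylene carbon C5. C6 carries the para-fluorophenyl group and is bonded to C5 and to the alkene carbon C2.

Here is the step on the board: `C[C@H:4]1[CH:2]=[C:6](c2ccc(F)cc2)[CH2:5][C:8](=O)[O:7]1>>C/[CH:4]=[CH:2]\[C:6](c1ccc(F)cc1)=[CH2:5].O=[C:8]=[O:7]`.

As drawn, from left to right, this step is a retro-hetero-Diels-Alder loss of carbon dioxide from a 3,6-dihydro-2-pyranone to a diene.

We can read the bond changes straight off the two sides. Two bonds break, C5-C8 and C4-O7. C8 keeps its carbonyl oxygen and takes O7 with it, and O7-C8 rises to a double bond in the carbon dioxide. In the chain of four carbons that remains, C5-C6 rises to a double bond, C2-C4 rises to a double bond, and C6-C2 drops to a single bond.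

The saddle point and the minima on both sides were optimised at B3LYP-D3(BJ)/def2-SVP in the gas phase. Every other level here is a single point on those geometries. How high is the barrier for this change at each level? And how far does that number differ from one level to another?

The level is B3LYP-D3(BJ)/def2-SVP in the gas phase and the energies are given in electronic energy, unless something else is named; a barrier is counted from the reactant at its lowest located minimum.

We go through the shifts one functional and one basis set at a time. Take the other basis set on the same functional to begin with: in electronic energy in the gas phase, the change from B3LYP-D3(BJ)/def2-SVP to B3LYP-D3(BJ)/6-31G(d)//B3LYP-D3(BJ)/def2-SVP moves the barrier, counted from the reactant at its lowest located minimum, by 0.9 kcal/mol, which counts as about the same. Now we keep that basis set and change the functional: in electronic energy in the gas phase, the change from B3LYP-D3(BJ)/def2-SVP to M06-2X/6-31G(d)//B3LYP-D3(BJ)/def2-SVP raises the barrier, counted from the reactant at its lowest located minimum, by 10.0 kcal/mol. A third functional comes with a new basis set: in electronic energy in the gas phase, the change from B3LYP-D3(BJ)/def2-SVP to PBE0-D3(BJ)/def2-TZVP//B3LYP-D3(BJ)/def2-SVP raises the barrier, counted from the reactant at its lowest located minimum, by 3.0 kcal/mol. That basis set stays for the next name on our list: in electronic energy in the gas phase, the change from B3LYP-D3(BJ)/def2-SVP to ωB97M-V/def2-TZVP//B3LYP-D3(BJ)/def2-SVP raises the barrier, counted from the reactant at its lowest located minimum, by 6.5 kcal/mol. The remaining level closes the round: in electronic energy in the gas phase, the change from B3LYP-D3(BJ)/def2-SVP to ωB97X-D/6-311+G(d,p)//B3LYP-D3(BJ)/def2-SVP raises the barrier, counted from the reactant at its lowest located minimum, by 3.8 kcal/mol.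

With the shifts on the board, we write the barriers themselves beside them, in the same order of levels.

On the geometries optimised at B3LYP-D3(BJ)/def2-SVP, the saddle point's and those of the minima on both sides, the barrier in electronic energy above the reactant at its lowest located minimum in the gas phase comes to 41.9 kcal/mol at B3LYP-D3(BJ)/def2-SVP, 41.0 kcal/mol at B3LYP-D3(BJ)/6-31G(d), 51.9 kcal/mol at M06-2X/6-31G(d), 44.9 kcal/mol at PBE0-D3(BJ)/def2-TZVP, 48.4 kcal/mol at ωB97M-V/def2-TZVP and 45.7 kcal/mol at ωB97X-D/6-311+G(d,p).

Now the other end of the path, where the diene and carbon dioxide stand apart. What does the step come to there? The calculation has a 6.7 kcal/mol reaction energy in electronic energy between the separate, relaxed molecules of the two sides at B3LYP-D3(BJ)/def2-SVP in the gas phase and a 7.7 kcal/mol reaction energy in electronic energy between the separate, relaxed molecules of the two sides at B3LYP-D3(BJ)/6-31G(d)//B3LYP-D3(BJ)/def2-SVP in the gas phase. The next two entries on the board are a 12.0 kcal/mol reaction energy in electronic energy between the separate, relaxed molecules of the two sides at M06-2X/6-31G(d)//B3LYP-D3(BJ)/def2-SVP in the gas phase and an 8.9 kcal/mol reaction energy in electronic energy between the separate, relaxed molecules of the two sides at PBE0-D3(BJ)/def2-TZVP//B3LYP-D3(BJ)/def2-SVP in the gas phase. The column closes with a 6.2 kcal/mol reaction energy in electronic energy between the separate, relaxed molecules of the two sides at ωB97M-V/def2-TZVP//B3LYP-D3(BJ)/def2-SVP in the gas phase and a 4.2 kcal/mol reaction energy in electronic energy between the separate, relaxed molecules of the two sides at ωB97X-D/6-311+G(d,p)//B3LYP-D3(BJ)/def2-SVP in the gas phase.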